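`C[SiH:5](C)[C:1](c1ccncc1)=[O:4]>>C[SiH:5](C)[O:4][C:1]c1ccncc1`

`C[SiH:5](C)[C:1](C1CC1)=[O:4]>>C[SiH:5](C)[O:4][C:1]C1CC1`

As drawn, from left to right, either reaction is a 1,2-shift of silicon from carbon to oxygen in an acylsilane.

One swap separates the two: the 4-pyridyl member carries a 4-pyridyl group on C1 where the cyclopropyl member carries a cyclopropyl group. Everything else in the drawings is identical. C1 is the carbonyl carbon in each reactant, double-bonded to O4 and single-bonded to Si5. Si5 bears two methyl groups and one hydrogen, making a dimethylsilyl group, and none of those three bonds changes. In both reactions, Si5-O4 forms, Si5-C1 breaks, and C1-O4 drops to a single bond. Note the position: the varied group sits directly on a reacting atom. C1 is the carbon that gives up silicon, and it keeps its bond to the varied group throughout. The pyridine ring has six atoms, five carbons and one nitrogen, and it is attached through the carbon opposite the nitrogen. The cyclopropane ring has three carbons, and it is attached through one of them. No bond in either ring is drawn as forming or breaking. Each product is a siloxycarbene: O4 links Si5 to C1, and C1 has two bonds left, one to O4 and one to the ring group.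

Gaps of 1.0 kcal/mol or less are left uncalled; every barrier below is an electronic energy in the gas phase; both members' barriers are counted from the reactant at its lowest located minimum; no structure is optimised anew for either level: the geometries are those of B3LYP-D3(BJ)/def2-SVP.

The 4-pyridyl member's barrier stands at 35.6 kcal/mol and the cyclopropyl member's at 34.7 kcal/mol at B3LYP/def2-SVP; at 0.9 kcal/mol apart the two are too close to call.

At B3LYP-D3(BJ)/def2-SVP the barrier is 37.3 kcal/mol for the 4-pyridyl member and 35.5 kcal/mol for the cyclopropyl member: the two lie 1.8 kcal/mol apart, and the cyclopropyl member has the lower barrier.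

The change from B3LYP/def2-SVP to B3LYP-D3(BJ)/def2-SVP moves the 4-pyridyl member's barrier by +1.7 kcal/mol and the cyclopropyl member's by +0.8 kcal/mol; with its sign, as the cyclopropyl member's barrier less the 4-pyridyl member's, the gap reads -0.9 kcal/mol and then -1.8 kcal/mol: a move of 0.9 kcal/mol.

Taking the counted pairs of the class together, 98 pairs of 80 reactions, the same change of level moves a barrier by 1.6 kcal/mol in the median and a pair's gap by 0.3 kcal/mol, sizes without sign; eight of ten gaps move by 0.5 kcal/mol or less; the order that is called at B3LYP/def2-SVP, in 61 pairs, stands at B3LYP-D3(BJ)/def2-SVP in 56, is turned round in none and is too close to call in 5; this pair is one of those counted.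

Turning to a further pair of the class, carry the gap over from B3LYP/def2-SVP to B3LYP-D3(BJ)/def2-SVP unchanged and allow 0.5 kcal/mol, which covers eight cases of ten; the barriers themselves move at least twice as far: 1.6 kcal/mol in the median against 0.3 kcal/mol; none of these numbers says how accurate either level is.

This pair's gap moves by 0.9 kcal/mol, beyond the 0.5 kcal/mol that eight of ten keep; at B3LYP/def2-SVP the two are too close to call; at B3LYP-D3(BJ)/def2-SVP the cyclopropyl member has the lower barrier.

How often such an estimate holds was counted on some computed cases of the class; for further cases it may hold less often.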